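`c1cc([C:3](c2ccoc2)=[O+:4][O-:6])co1.C[OH:2]`

Two furan rings sit on C3, each bonded through a ring carbon that does not touch the ring oxygen, and the same carbon carries a double bond to O4. O4 bears a formal positive charge and is bonded to O6, which bears a formal negative charge. The other partner is methanol, whose O2 carries a methyl group and H2. The reaction as drawn is `c1cc([C:3](c2ccoc2)=[O+:4][O-:6])co1.C[OH:2]>>C[O:2][C:3](c1ccoc1)(c1ccoc1)[O:4][OH:6]`. As drawn, from left to right, this step is an addition of the O-H bond of a single water or alcohol molecule across a carbonyl oxide, computed in the gas phase.

Reading the two sides against each other, C3-O2 forms, O6-H2 forms and O2-H2 breaks, while C3-O4 drops to a single bond. On the right-hand side C3 bears four groups: the two furan rings, the methoxy oxygen O2, and O4. H2 has passed from O2 to O6. The drawn structures fix which atoms end up bonded to which. The energies and the order of events along the way lie outside what a drawing can show, and for those this discussion turns to the calculation.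

The account rests on one convention: the level is B3LYP-D3(BJ)/def2-SVP in the gas phase, the energies are given in electronic energy and a barrier is counted from the complex of the two partners, unless something else is named. For the bonds, the bond orders are of Wiberg's kind, in the IAO basis.

Take C3, O2, O6 and H2: in the calculation, the point at 2% of the stretch of the path in which the bonds change has an electronic energy at B3LYP-D3(BJ)/def2-SVP in the gas phase of 5.0 kcal/mol above the complex of the two partners, with 2.35 Å for C3-O2 (bond order 0.09), 1.72 Å for O6-H2 (0.14), 1.00 Å for O2-H2 (0.74).

Where does the transition state lie? The transition state lies at 38% of the stretch of the path in which the bonds change. How high does it stand? The calculation gives a 10.6 kcal/mol barrier at B3LYP-D3(BJ)/def2-SVP in the gas phase, in electronic energy, above the complex of the two partners. Beside it stands a 10.7 kcal/mol barrier at ωB97M-V/def2-TZVP//B3LYP-D3(BJ)/def2-SVP in the gas phase, in electronic energy, above the complex of the two partners.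

How far have the bonds come at that saddle point? At the transition state the three forming and breaking bonds stand, on average, at 36% of their change in bond order; under 40% counts as early and over 60% as late, so it is early; the per cent of the stretch measures something else, the place on the way. Do O6-H2 and O2-H2 change together or one after the other? Along the path O6-H2 and O2-H2 change together. And where does O2-H2 stand against C3-O2 at the transition state? O2-H2 and C3-O2 are about equally far along at the transition state.

The path then brings C3, O2, O6 and H2 to a further point: the point at 76% of the stretch of the path in which the bonds change has an electronic energy at B3LYP-D3(BJ)/def2-SVP in the gas phase of 6.1 kcal/mol below the complex of the two partners, with 1.65 Å for C3-O2 (bond order 0.76), 1.00 Å for O6-H2 (0.74), 1.64 Å for O2-H2 (0.13). The path goes on beyond the point at 76% of that stretch: the energy there is still 14.8 kcal/mol above the minimum at the product end of the path. The step comes out with a reaction energy of -20.9 kcal/mol at B3LYP-D3(BJ)/def2-SVP in the gas phase, in electronic energy, between the minima at the two ends of the path.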